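`[H]/[N:3]=[CH:5]/[CH:1]=[CH:6]/O.C=[CH:9]C`

Six atoms, C9, H9, N3, C5, C1 and C6, form the ring of the reacting atoms at the saddle point of this step, `[H]/[N:3]=[CH:5]/[CH:1]=[CH:6]/O.C=[CH:9]C>>C=[C:9](C)[CH:6](O)/[CH:1]=[CH:5]\[NH2:3]`. In `[H]/[N:3]=[CH:5]/[CH:1]=[CH:6]/O`, N3 is double-bonded to C5, C5 is singly bonded to C1, C1 is double-bonded to C6, and C6 carries the hydroxyl group. In `C=[CH:9]C`, the central alkene carbon C9 carries the methyl group and H9. On the way to `C=[C:9](C)[CH:6](O)/[CH:1]=[CH:5]\[NH2:3]`, two bonds form and one breaks: C6-C9 forms, C9-H9 breaks and N3-H9 forms. Along the chain, N3-C5 drops to a single bond, C1-C5 rises to a double bond, and C6-C1 drops to a single bond. The saddle point and the minima on both sides were optimised at B3LYP-D3(BJ)/def2-SVP in the gas phase; each further level is a single point on those geometries. How high does this saddle point lie above the separated molecules, and how far does that number differ from level to level? The level is B3LYP-D3(BJ)/def2-SVP in the gas phase and the energies are given in electronic energy, unless something else is named; a barrier is counted from the separated molecules. The calculation finds a barrier of 31.7 kcal/mol in electronic energy above the separated molecules at B3LYP-D3(BJ)/def2-SVP in the gas phase. What does B3LYP/def2-SVP, the next level by name, give for this saddle point? Its single point comes to a barrier of 39.2 kcal/mol in electronic energy above the separated molecules at B3LYP/def2-SVP//B3LYP-D3(BJ)/def2-SVP in the gas phase. Going from B3LYP-D3(BJ)/def2-SVP to B3LYP/def2-SVP//B3LYP-D3(BJ)/def2-SVP, in electronic energy in the gas phase, raises the barrier, counted from the separated molecules, by 7.4 kcal/mol. What does M06-2X/def2-TZVP, with another functional and another basis set, give for the step? This single point yields a barrier of 37.7 kcal/mol in electronic energy above the separated molecules at M06-2X/def2-TZVP//B3LYP-D3(BJ)/def2-SVP in the gas phase. Going from B3LYP-D3(BJ)/def2-SVP to M06-2X/def2-TZVP//B3LYP-D3(BJ)/def2-SVP, in electronic energy in the gas phase, raises the barrier, counted from the separated molecules, by 6.0 kcal/mol.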